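In `CN1[CH2:3][CH:6]=[C:7](c2cccc(F)c2)[CH2:4]1>>Cn1[cH:3][cH:6][c:7](-c2cccc(F)c2)[cH:4]1.[H][H]`, the two carbons that give up hydrogen, C3 and C4, are methylene carbons of a five-membered ring, and the ring nitrogen between them carries a methyl group. C4 stands next to C7, which bears a phenyl ring with fluorine at a meta position; C3 stands next to C6, which bears a hydrogen atom. As drawn, from left to right, this step is a loss of dihydrogen from a five-membered ring (a 1,4-elimination across the ring). The left side holds one molecule, a ring with a single carbon-carbon double bond, C6-C7, between the two methylene carbons. The right side holds two molecules: a pyrrole, whose ring has two carbon-carbon double bonds, and dihydrogen. The hydrogens H3 and H4 sit on different carbons of the reactant, one on each side of the ring nitrogen, and they are bonded to each other in the product. The H3-C3 bond breaks, the C4-H4 bond breaks, and the H3-H4 bond forms. C3 and C4 each carry two hydrogens on the left and one on the right. Within the ring, C3-C6 rises to a double bond, C7-C4 rises to a double bond, and C6-C7 drops to a single bond. For both reaction energies the reactant side's energy is taken off the product side's: a difference between the separate, relaxed molecules of the two sides; in this class one molecule becomes two; the level is B3LYP-D3(BJ)/def2-SVP in the gas phase, for geometries and harmonic frequencies too; each species counts as an ideal gas at 1 atm, 298.15 K. This step has an electronic reaction energy of 4.5 kcal/mol; in free energy it stands at -10.4 kcal/mol: a correction of -14.9 kcal/mol. The entropy term alone comes to -9.1 kcal/mol: two molecules move and turn freely where one did, and what was vibration is now free motion; the remaining -5.8 kcal/mol of the correction comes from zero-point energy and thermal enthalpy. For the 8,144 computed steps of whatever class in which one molecule becomes two, the largest with 24 non-hydrogen atoms, the median correction is -15.1 kcal/mol, four in five from -17.1 kcal/mol to -13.3 kcal/mol; a step of an unknown class can go by this: take 15.1 kcal/mol off its electronic reaction energy, give or take 2.0 kcal/mol. That margin comes from the steps counted, most of which lose a small molecule, and does not hold for every class: many steps that split a molecule take off about 18 kcal/mol. The 210 steps counted for this class have their median correction at -14.7 kcal/mol, and four in five of the corrections lie between -15.8 kcal/mol and -14.0 kcal/mol; this step's own correction lies inside that range. For a further step of the class: take 14.7 kcal/mol off its electronic reaction energy to obtain the one in free energy; margin 1.1 kcal/mol (how far that range reaches from its median); neither margin says how accurate a reaction energy is at this level: each measures the spread of the correction. On this step, by the count of molecules alone, 4.5 kcal/mol less 15.1 kcal/mol gives -10.6 kcal/mol, 0.2 kcal/mol from the computed -10.4 kcal/mol: inside the count's margin of 2.0 kcal/mol. The class's rule, worked likewise: 4.5 kcal/mol less 14.7 kcal/mol gives -10.2 kcal/mol, 0.2 kcal/mol from the computed -10.4 kcal/mol, inside the class's margin of 1.1 kcal/mol; of the two rules neither lands nearer.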